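The reactant `C[CH:7]([O:9][NH:5][CH3:6])[CH3:1]` is an isopropyl group joined through oxygen to a nitrogen that carries one hydrogen and one methyl group. C7, the central carbon of the isopropyl group, holds O9, one hydrogen and two methyl groups, of which C1 is one. O9 is bonded to N5, and N5 to the methyl carbon C6, which bears H6. Set beside the three products, `C[CH:7]=[O:9]`, `[CH2:6]=[NH:5]` and `[CH4:1]`, the drawn structures fix the bookkeeping. C7-C1 breaks, N5-O9 breaks and C6-H6 breaks, while C1-H6 forms. C7-O9 rises to a double bond, and C6-N5 rises to a double bond. The six atoms C1, C7, O9, N5, C6 and H6 form a ring at the transition state.

Two questions arise from this reading. How stretched are the breaking bonds at the saddle point, and how close has H6 come to C1? The calculation gives lengths of 1.62 Å for C1-H6 and 1.21 Å for C6-H6 and 1.97 Å for N5-O9 and 2.17 Å for C7-C1 at the transition state. For the hydrogen that changes carbon, C1-H6 at the transition state, 1.62 Å, is longer than C6-H6, 1.21 Å.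

Lengths of different kinds of bond are awkward to set against one another, and bond orders serve here; by bond order is meant the Wiberg bond order in the IAO basis, by charge the IAO charge, at B3LYP-D3(BJ)/def2-SVP on the data set's geometries. How do the two breaking bonds between heavy atoms compare? The calculation finds that the bond order of N5-O9 at the transition state, 0.45, and that of C7-C1, 0.45, are about the same, and C7-C1 and N5-O9 are about equally far along at the transition state. In shares of the whole change, N5-O9 stands at 54% of its change in bond order at the transition state, and C7-C1 stands at 55% of its change in bond order. How do the bonds to H6 stand against these? Here C7-C1 is further along than C6-H6 at the transition state, and N5-O9 is further along than C1-H6 at the transition state. The individual values are these: C6-H6 stands at 34% of its change in bond order at the transition state, and C1-H6 stands at 26% of its change in bond order. What of the two bonds that become double? The calculation gives a bond order of 1.45 for C7-O9 and a bond order of 1.31 for C6-N5. Does the methyl carbon C1 carry charge while held between C7 and H6? The calculation shows C1 with a charge of -0.51 e, beside C7 with a charge of 0.18 e and H6 with a charge of 0.18 e. As to where the saddle point lies between the two sides, on average the four forming and breaking bonds stand at 42% of their change in bond order, and the saddle point is central.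

The energies remain, and their convention has to be stated: what follows is electronic energy at B3LYP-D3/TZVP in the gas phase wherever nothing else is named, with each barrier counted from the reactant as the data set optimised it on its own. The energies are the RGD1 data set's own, at B3LYP-D3/TZVP; the set assigned the saddle point to this reaction with a trained classifier and reports no path followed from it at a DFT level; bond orders and charges are ours, at B3LYP-D3(BJ)/def2-SVP on the data set's geometries. How high is the saddle point of this step? The calculation gives a barrier in electronic energy at B3LYP-D3/TZVP in the gas phase (above the reactant as the data set optimised it on its own) that comes to 78.3 kcal/mol. How do the two sides compare? The calculation returns a reaction energy in electronic energy at B3LYP-D3/TZVP in the gas phase (between the molecules of the two sides, each as the data set optimised it on its own) that comes to -8.4 kcal/mol. For the back reaction, in which three molecules meet in one ring, the calculation gives an 86.7 kcal/mol reverse barrier in electronic energy at B3LYP-D3/TZVP in the gas phase (above the separate products, each as the data set optimised it on its own).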